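`CC1(C)C[C@@:9]2(C)[N:4]=[N:6][C@@H:7]1[N:8]=[N:1]2>>CC1(C)C[C:9](C)=[N:4][N:6]=[CH:7]1.[N:8]#[N:1]`

`C[C@@]1(C(F)(F)F)C[C@:9]2(C)[N:4]=[N:6][C@H:7]1[N:8]=[N:1]2>>C[C@@]1(C(F)(F)F)C[C:9](C)=[N:4][N:6]=[CH:7]1.[N:8]#[N:1]`

The two reactions shown share their class: either one, taken from left to right as drawn, is a retro-Diels-Alder loss of dinitrogen from the bridged adduct of an azine and an alkene or allene.

In the methyl member and the trifluoromethyl member alike, the left-hand side is one bicyclic molecule and the right-hand side is two molecules, a monocycle and dinitrogen. The bicycle has two bridgehead carbons, C9 and C7, joined by three bridges of two atoms each: N4 and N6, N8 and N1, and a carbon pair made up of a methylene and a quaternary carbon. The ring on the right-hand side has six members, two of them nitrogen atoms. Two bonds are gone on that side: C9-N1 and N8-C7 break. C9-N4 and C7-N6 each rise to a double bond, N1-N8 rises to a triple bond, and N6-N4 drops to a single bond. The one changed group stands on the quaternary carbon, which is bonded to C7 and to the methylene. That carbon carries two methyl groups in the methyl member; in the trifluoromethyl member, a trifluoromethyl group replaces one of them. The group therefore sits next to C7, on a neighbouring carbon, with the methylene between that carbon and C9. Its place is the same on both sides of each reaction.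

At neither level is a structure relaxed again: reactants and products stand as optimised at B3LYP-D3(BJ)/def2-SVP; a difference of 1.0 kcal/mol or less is too close to call; above that, the lower reaction energy is the more negative or less positive one; both reaction energies are defined alike: the difference between the separate, relaxed molecules of the two sides, with the left-hand side subtracted; neither the kind of energy nor the medium changes: each number is an electronic reaction energy in the gas phase.

For the reaction energy at B3LYP-D3(BJ)/def2-SVP the calculation returns -32.5 kcal/mol for the methyl member and -35.0 kcal/mol for the trifluoromethyl member; the difference comes to 2.5 kcal/mol, and the lower value belongs to the trifluoromethyl member.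

At B3LYP-D3(BJ)/def2-TZVP the reaction energy of the methyl member is -38.1 kcal/mol and that of the trifluoromethyl member -40.8 kcal/mol: the trifluoromethyl member is lower in reaction energy by 2.7 kcal/mol.

On paper, the trifluoromethyl member's reaction forwards and the methyl member's backwards add up to an exchange, whose energy is the trifluoromethyl member's reaction energy less the methyl member's.

From B3LYP-D3(BJ)/def2-SVP to B3LYP-D3(BJ)/def2-TZVP, -5.6 kcal/mol is the shift of the methyl member's reaction energy and -5.8 kcal/mol that of the trifluoromethyl member's; the difference was -2.5 kcal/mol and becomes -2.7 kcal/mol: a change of 0.2 kcal/mol.

From 385 reactions of this class 416 pairs were formed and counted: the median shift of a reaction energy is 5.7 kcal/mol in size, the median change of a difference 0.2 kcal/mol; eight in ten differences change by 0.5 kcal/mol or less; ranking is possible at B3LYP-D3(BJ)/def2-SVP for 191 pairs: at B3LYP-D3(BJ)/def2-TZVP the ranking comes out the same in 182, opposite in none, too close to call in 9; this pair is one of the pairs counted for the class.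

If a pair is a new one of this class, take the difference as it stands at B3LYP-D3(BJ)/def2-SVP and use that value at B3LYP-D3(BJ)/def2-TZVP: eight pairs out of ten stay within 0.5 kcal/mol; the ranking is kept in 182 of 191 ranked pairs; a difference changes by 0.2 kcal/mol in the median, a reaction energy on its own shifts by 5.7 kcal/mol: at least twice as much; what is measured is the change of level, not the error of either level.

Carried over unchanged, this pair's difference would be off by 0.2 kcal/mol, within the 0.5 kcal/mol allowed; the trifluoromethyl member stays the lower member, at B3LYP-D3(BJ)/def2-SVP and at B3LYP-D3(BJ)/def2-TZVP.

How often such an estimate holds was counted on some computed cases of the class; for further cases it may hold less often.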